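`[c:7]1([NH:6][C:1]([CH2:4][NH:5]c2ncccc2)=[O:3])cc(C(O)=O)cc[cH:2]1`

How high is the barrier to turning the amide of this molecule about C1-N6?

`[c:7]1([NH:6][C:1]([CH2:4][NH:5]c2ncccc2)=[O:3])cc(C(O)=O)cc[cH:2]1`

The moving part is the link C1-N6. The step is a turn around the carbon-nitrogen bond of an N-aryl amide. N6 joins C1 to ring carbon C7 and carries H6; the benzene ring also bears a carboxylic acid group. C1 carries O3 and methylene carbon C4, and C4 leads through N5 to a pyridine ring. The neural network potential OrbMol v2 provided both energies and geometries.

A forecaster was given the structures, the kind of step and a remark on the starting form, and no number. It reasoned that the motion carried the amide from its usual form, with the aryl ring beside O3, to the less favoured form with the ring on the methylene side, and that the start was the lower minimum. In the end form, it judged, the ring crowded C4 and its substituent, twisted out of the amide plane, and lost some conjugation along with a favourable contact between an ortho ring hydrogen and O3. H6 reaching toward the pyridine nitrogen or N5 might further favour the start, it reckoned, while a contact between the hydrogen on N5 and O3 was open to both forms and offered the end no special compensation. It traced the barrier to breaking the partial double bond of C1-N6, taking a simple secondary amide in the gas phase as its reference. The aryl group on nitrogen, it thought, reduced that cost by sharing the lone pair and recovering conjugation at the saddle, while the electron-withdrawing acid group and the contact in the start added a little; it was mistaken about the acid group, since an acceptor on the N-aryl ring tends to lower that cost. At the saddle, it concluded, the lone pair no longer fed the carbonyl and C1-N6 stretched toward a single bond.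

The zero is the starting form, with gas-phase electronic energy, unless said otherwise. The calculation found a climb of 14.3 kcal/mol in electronic energy to the saddle point. The barrier is that of a single starting conformer. The guess for the barrier in electronic energy, 16.5 kcal/mol, came out 2.2 kcal/mol too high. The calculation adds a free energy barrier of 14.2 kcal/mol at 298 K and one atmosphere (low modes treated after Grimme). Against this stands a return barrier of 13.2 kcal/mol in electronic energy. Counted from the start, the final form is 1.1 kcal/mol higher in electronic energy. The guess for end minus start in electronic energy, 3.5 kcal/mol, proved 2.4 kcal/mol too high. In free energy at 298 K, end minus start is 1.7 kcal/mol. OrbMol v2 was fitted to ωB97M-V with def2-TZVPD.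

Turn now to the geometry. C7 and H6 trade places: C7 is on the side of O3 in the starting form, H6 in the final form. The torsion O3-C1-N6-H6 reads 69° at the top of the barrier, against about -170° in the starting form and about 5° in the final form. At the top of the barrier the torsion O3-C1-N6-C7 comes to -60°; it is about -5° in the starting form and about -170° in the final form. At the top of the barrier both groups on N6 lean toward O3, one on each face of the carbonyl plane. In the starting form C1-N6 is 1.36 Å, at the top of the barrier 1.45 Å, in the final form 1.37 Å. On the axis at the saddle point the forecaster offered 1.44 Å, which is 0.01 Å too short. The total of the bond angles around N6 moves from 359° through about 340° at the top of the barrier to 360°. C1-C4 turns as well on the way; the torsion angle O3-C1-C4-N5 reads 7° at the top of the barrier, against about 45° in the starting form and about 35° in the final form. A turn about N6-C7 comes with the motion; in the starting form the twist about N6-C7 (zero when flat) is about 10°, at the top of the barrier about 35°, in the final form about 45°. Just one of the two ways over the top was calculated.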